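How high is the barrier of this step, given that one saddle point can carry several numbers?

Let us start with the groups as drawn: `CC[C:8](=[C:4]=[O:5])[C:2](C)=[O:10].CO[C:6]#[CH:1]>>CC[c:8]1[c:4](=[O:5])[c:6](OC)[cH:1][o:10][c:2]1C`. C8 carries an ethyl group and a double bond to the ketene carbon C4, which bears O5. C8 also carries C2, which bears a methyl group and the carbonyl oxygen O10. On the alkyne, C6 bears the methoxy group and C1 bears a hydrogen. Two bonds form, C4-C6 and O10-C1. The product is drawn with a six-membered ring.

The step drawn here, read from left to right, is a [4+2] cycloaddition of an alpha-oxoketene with an alkyne to a 4H-pyran-4-one.

The forecaster reasoned that its own carbonyl and the acetyl group through C8 would make C4 a hard electrophile. It reasoned that the methoxy group on C6 would push electron density onto C1. The forecaster judged that pairing C6 with C4 would be less favourable than the opposite orientation. It expected the barrier to sit above that of the best pairing, though the reactive ketene and the polarized alkyne should keep it in check. For the reaction energy, the forecaster reasoned that two sigma bonds would replace the alkyne triple bond and the ketene carbon-carbon double bond. It expected the extensive conjugation of the new ring to make the step strongly downhill.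

Now a convention is needed: unless something else is named, an energy here is an electronic energy at ωB97M-V/def2-TZVP on geometries from B3LYP-D3(BJ)/def2-SVP in the gas phase, and a barrier is counted from the separated molecules. The calculation finds a 27.5 kcal/mol barrier in electronic energy above the separated molecules at ωB97M-V/def2-TZVP//B3LYP-D3(BJ)/def2-SVP in the gas phase. The blind forecast of 20.0 kcal/mol for the barrier in electronic energy above the separated molecules at ωB97M-V/def2-TZVP//B3LYP-D3(BJ)/def2-SVP in the gas phase lies 7.5 kcal/mol under the calculated value.

That bare electronic energy is the start of a ladder, and every rung describes the same saddle point. Zero-point energy is the vibrational energy that a molecule keeps even at absolute zero. With that term included, the saddle point stands at a 28.4 kcal/mol barrier in electronic energy with zero-point energy above the separated molecules at ωB97M-V/def2-TZVP//B3LYP-D3(BJ)/def2-SVP in the gas phase. Enthalpy comes next, with a 27.8 kcal/mol barrier in enthalpy above the separated molecules at ωB97M-V/def2-TZVP//B3LYP-D3(BJ)/def2-SVP in the gas phase. Free energy then brings a 41.1 kcal/mol barrier in free energy (harmonic, 1 atm) above the separated molecules at ωB97M-V/def2-TZVP//B3LYP-D3(BJ)/def2-SVP in the gas phase. The low-mode treatment gives a 41.6 kcal/mol barrier in free energy (low modes after Grimme, 1 atm) above the separated molecules at ωB97M-V/def2-TZVP//B3LYP-D3(BJ)/def2-SVP in the gas phase. The other standard state gives a 39.2 kcal/mol barrier in free energy (harmonic, 1 M) above the separated molecules at ωB97M-V/def2-TZVP//B3LYP-D3(BJ)/def2-SVP in the gas phase. With both changes in place, the step shows a 39.7 kcal/mol barrier in free energy (low modes after Grimme, 1 M) above the separated molecules at ωB97M-V/def2-TZVP//B3LYP-D3(BJ)/def2-SVP in the gas phase.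

Where does the step lead? The path has a reaction energy in electronic energy between the minima at the two ends of the path at ωB97M-V/def2-TZVP//B3LYP-D3(BJ)/def2-SVP in the gas phase that comes to -59.3 kcal/mol. The same minima show a reaction energy in electronic energy between the minima at the two ends of the path at B3LYP-D3(BJ)/def2-SVP in the gas phase that comes to -64.2 kcal/mol. The two sides have a reaction energy in electronic energy between the separate, relaxed molecules of the two sides at ωB97M-V/def2-TZVP//B3LYP-D3(BJ)/def2-SVP in the gas phase that comes to -61.7 kcal/mol. The blind forecast of -55.0 kcal/mol for the reaction energy in electronic energy between the separate, relaxed molecules of the two sides at ωB97M-V/def2-TZVP//B3LYP-D3(BJ)/def2-SVP in the gas phase lies 6.7 kcal/mol over the calculated value.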